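What can be read from the drawings before any energy is asked for? The step is `C[CH:3]=O.C[CH:4]=[O:6]>>C[C:3](=O)/[O+:6]=[C-:4]/C.[H][H]`, and both partners are the same aldehyde, `CC=O`. In one molecule the reacting carbon C3 carries a methyl group, a doubly bonded oxygen and the hydrogen H3. In the other molecule C4 carries a methyl group, the hydrogen H4 and the doubly bonded oxygen O6.

Which bonds have to change? C3-H3 breaks and C4-H4 breaks. The two freed hydrogens are joined, so H3-H4 forms and leaves as `[H][H]`. C3-O6 forms and links the two carbon skeletons into `C/[C-:4]=[O+:6]/[C:3](C)=O`, drawn with a positive formal charge on O6 and a negative one on C4, while C3 keeps its own carbonyl oxygen. At the saddle point the reacting atoms C3, H3, H4, C4 and O6 form a ring of five atoms.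

What must be fixed before a barrier means anything? The convention comes in one sentence: the level is B3LYP-D3(BJ)/def2-SVP in the gas phase and the energies are given in electronic energy, unless something else is named; a barrier is counted from the separated molecules. The saddle point and the minima on both sides were optimised there, and every other level is a single point on those structures.

How high is the climb, and how much does the number depend on the level chosen? For the step itself, with the saddle point and the minima on both sides kept as optimised at B3LYP-D3(BJ)/def2-SVP, the barrier in electronic energy above the separated molecules in the gas phase comes to 75.8 kcal/mol at B3LYP/def2-SVP, 78.4 kcal/mol at M06-2X/def2-TZVP, 77.4 kcal/mol at ωB97M-V/def2-TZVP and 71.8 kcal/mol at B3LYP-D3(BJ)/def2-SVP.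

What does the step cost from one side to the other? At the geometry's own level the calculation gives a reaction energy of 56.6 kcal/mol in electronic energy between the separate, relaxed molecules of the two sides at B3LYP-D3(BJ)/def2-SVP in the gas phase. With the dispersion term left out it gives a reaction energy of 58.3 kcal/mol in electronic energy between the separate, relaxed molecules of the two sides at B3LYP/def2-SVP//B3LYP-D3(BJ)/def2-SVP in the gas phase. The next functional gives a reaction energy of 54.3 kcal/mol in electronic energy between the separate, relaxed molecules of the two sides at M06-2X/def2-TZVP//B3LYP-D3(BJ)/def2-SVP in the gas phase. The remaining one gives a reaction energy of 54.6 kcal/mol in electronic energy between the separate, relaxed molecules of the two sides at ωB97M-V/def2-TZVP//B3LYP-D3(BJ)/def2-SVP in the gas phase.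

How large is each displacement of the barrier against the geometry's own level? For the dispersion term the calculation finds that at B3LYP-D3(BJ)/def2-SVP, in electronic energy, the D3(BJ) dispersion term lowers the barrier, counted from the separated molecules, by 4.0 kcal/mol. For the second functional it finds that going from B3LYP-D3(BJ)/def2-SVP to M06-2X/def2-TZVP//B3LYP-D3(BJ)/def2-SVP, in electronic energy in the gas phase, raises the barrier, counted from the separated molecules, by 6.5 kcal/mol. For the third it finds that going from B3LYP-D3(BJ)/def2-SVP to ωB97M-V/def2-TZVP//B3LYP-D3(BJ)/def2-SVP, in electronic energy in the gas phase, raises the barrier, counted from the separated molecules, by 5.6 kcal/mol.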